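`[CH:3]#[N+:8][NH-:2].CCN(C)[C:6]#[N:5]`

What changes in this step, and how high is its barrier?

The bonds change in a ring of five reacting atoms at the saddle point, C3, N8, N2, C6 and N5, and the reaction as drawn is `[CH:3]#[N+:8][NH-:2].CCN(C)[C:6]#[N:5]>>CCN(C)[c:6]1[nH:2][n:8][cH:3][n:5]1`. The step drawn here, read from left to right, is a 1,3-dipolar cycloaddition of a nitrile imine to a nitrile. The nitrile imine `[CH:3]#[N+:8][NH-:2]` is a chain of three atoms: C3 bears one hydrogen and a triple bond to N8, N8 carries the formal positive charge, and N2 carries the formal negative charge and one hydrogen. The nitrile `CCN(C)[C:6]#[N:5]` has a triple bond between C6 and N5, and C6 bears a nitrogen with one methyl and one ethyl group. Two bonds form, C3-N5 and N2-C6. C3-N8 and N5-C6, each drawn triple, drop to double bonds. The product `CCN(C)[c:6]1[n:5][cH:3][n:8][nH:2]1` has a new five-membered ring, with a hydrogen on C3, a hydrogen on N2 and the amino group on C6.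

The two barriers are taken from the separated molecules; one level serves throughout, B3LYP-D3(BJ)/def2-SVP in the gas phase, for geometries and harmonic frequencies too; in this class two molecules meet at the saddle point. To the electronic barrier is added the change in zero-point energy, the energy that a molecule's vibrations keep even at absolute zero. This step's barrier: 3.7 kcal/mol in electronic energy, 5.4 kcal/mol with zero-point energy; the correction is +1.7 kcal/mol. Counted over 39 of the class's steps, the correction has a median of +0.8 kcal/mol; the middle four fifths reach from +0.5 kcal/mol to +1.3 kcal/mol; the step told here lies over that range. To estimate a further step of this class, add 0.8 kcal/mol to its electronic barrier and expect to be within 0.5 kcal/mol, as for at least four in five counted steps. The rule's answer for this step is 4.5 kcal/mol, the calculated barrier 5.4 kcal/mol; they part by 0.9 kcal/mol: outside the margin.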